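`C[C:4]1=[C:9](c2cccc([N+](=O)[O-])c2)[CH2:8][C:3](=[O:6])[CH2:5]1`

C8-C3 and C5-C3 are the two bonds that have to break in `C[C:4]1=[C:9](c2cccc([N+](=O)[O-])c2)[CH2:8][C:3](=[O:6])[CH2:5]1>>C[C:4]([C:9](c1cccc([N+](=O)[O-])c1)=[CH2:8])=[CH2:5].[C-:3]#[O+:6]`, and nothing has to be made between atoms that start apart. Everything else is a change of order between atoms already joined.

Note to self, walk round the ring by labels. The reactant as drawn is a five-membered ring ketone with one carbon-carbon double bond in the ring. C3 is the carbonyl carbon, double-bonded to O6 and joined to the methylene carbons C5 and C8. C5 is bonded to C4, C8 is bonded to C9, and C4 and C9 share the ring double bond. C4 carries a methyl group. C9 carries the aryl ring, a phenyl with a nitro group meta to C9. The two sides of the ketone differ: C5 is bonded to the methyl-bearing carbon, C8 to the aryl-bearing carbon, and C8-C3 and C5-C3 are different bonds.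

Now run the step forward. Cut both bonds at C3 and that carbon departs with O6 as `[C-:3]#[O+:6]`, one molecule in and two out. C3-O6 rises to a triple bond, drawn with a formal minus on C3 and a formal plus on O6. What stays behind is an open chain of four carbons, C5, C4, C9 and C8. C8-C9 rises to a double bond, C4-C5 rises to a double bond, and C9-C4 drops to a single bond. That gives the diene `[CH2:5]=[C:4](C)[C:9](=[CH2:8])c1cccc([N+](=O)[O-])c1`, with methylene ends C5 and C8, the methyl group still on C4 and the aryl ring still on C9. Every ring bond of the reactant changes, and so does the carbonyl bond. The nitro group stays as drawn throughout.

How high is the saddle point between this ring and the two products?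

No structure was relaxed in a solvent: each number there rests on single points at the gas-phase geometries and is set against the gas phase; energies are electronic, at B3LYP-D3(BJ)/def2-SVP, the barrier counted from the minimum at the reactant end of the path; 0.5 kcal/mol or less counts as about the same. The calculation assigns this departure of C3 and O6 from the ring a barrier of 56.0 kcal/mol in the gas phase. In the conductor-like model acetonitrile raises the barrier by 2.6 kcal/mol and toluene raises it by 1.4 kcal/mol. C3 is the atom that ends up bonded to O6 alone. In SMD acetonitrile raises the barrier by 4.7 kcal/mol and toluene raises it by 3.6 kcal/mol. Between the conductor-like model and SMD the barrier differs most for toluene: by 2.2 kcal/mol, SMD's being the higher. Charges are IAO charges. The labelled atoms are the ring carbons C3, C4, C5, C8 and C9 and the ketone oxygen O6, and the bonds that change at them are C8-C3, C5-C3, C8-C9, C4-C5, C3-O6 and C9-C4. Signs aside, the labelled atoms bear 0.43 e less charge at the transition state than at the reactant end of the path. Take 100 steps computed alike whose labelled atoms bear over 0.10 e less charge, signs aside, at the transition state: acetonitrile in the conductor-like model lowers the barrier in 31 of them, leaves it about the same in 35 and raises it in 34; this step is among the 34 with the higher barrier; in SMD acetonitrile raises this step's barrier.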